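`CO[c:7]1o[cH:9][cH:6][cH:8]1.C/[CH:1]=[CH:5]\C#N`

On seeing the two structures, the forecaster thought of a cycloaddition in which a five-membered ring with one oxygen atom supplies four carbon atoms and an alkene supplies two. The drawn structures show what must happen. C7 carries the methoxy group and C9 is the other carbon next to the ring oxygen. In the alkene, C1 carries the methyl group and C5 carries the cyano group. C7-C1 forms and C9-C5 forms, so an oxygen-bridged bicyclic product results. C8-C6 rises to a double bond, while C7-C8, C6-C9 and C1-C5 each go over into single bonds as drawn.

The forecaster reasoned that the methoxy group pushes electron density toward C9, the ring carbon remote from it. It reasoned that the cyano group pulls density out of the alkene. From this pairing the forecaster expected C9-C5 to be the shorter of the two new contacts at the saddle point, and it expected C7-C1 to be clearly the longer one. The forecaster argued that the methyl group on C1 and the methoxy group on C7 would get in each other's way, so that the difference between the two lengths should be marked. For the barrier, the forecaster thought that the ring would give up stabilisation on reacting, and it thought that the push and pull of the two substituents would offset a part of that cost. On the position of the saddle point the forecaster judged that it would be early, since one bond should have scarcely started.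

Names come next: partner A is `CO[c:7]1[cH:8][cH:6][cH:9]o1`, which bears C6, C7, C8 and C9, and partner B is `C/[CH:1]=[CH:5]\C#N`, which bears C1 and C5. The path followed is the exo one, and the reacting atoms close a ring of six atoms at the saddle point. The optimised structure is characterised by a single imaginary frequency of 526i cm-1, and the path runs in one stage.

The geometry is the natural place to start. At the carbon that bears the methoxy group, the optimised saddle point has a C7-C1 distance of 2.08 Å at the transition state. The forecast of 2.50 Å for C7-C1 is 0.42 Å longer than the calculated value. The second contact joins the unsubstituted ring carbon to the carbon with the cyano group, and here the calculation finds a C9-C5 distance of 2.14 Å. On this length, the forecast of 2.10 Å for C9-C5 is 0.04 Å shorter than the calculated value and counts as a hit. Side by side, C7-C1 at the transition state, 2.08 Å, is shorter than C9-C5, 2.14 Å. The forecast that C9-C5 would be the shorter contact, and C7-C1 clearly the longer, does not hold. Both contacts end alike in the product, with a C7-C1 distance of 1.58 Å at the product end of the path and a C9-C5 distance of 1.58 Å.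

How far the bonding has come is a separate question from the lengths. A convention is needed for it: by bond order is meant the Wiberg bond order in the IAO basis, by charge the IAO charge, at B3LYP-D3(BJ)/def2-SVP. In these terms the bond order of C7-C1 at the transition state, 0.45, and that of C9-C5, 0.42, are about the same. Measured against the whole change, C7-C1 has made 49% of its change in bond order at the transition state, and C9-C5 has made 45% of its change in bond order. The carbon framework around them is in transit as well, with a bond order of 1.60 for C8-C6 and a bond order of 1.32 for C1-C5. On average the two forming bonds stand at 47% of their change in bond order. As to where the saddle point lies along the path, the blind forecast that the transition state would be early does not hold: this is a central transition state.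

The electron flow between the partners can be read from the frontier orbitals and from the charges. For the orbitals, the gap from the HOMO of partner B to the LUMO of partner A at B3LYP-D3(BJ)/def2-SVP, 8.3 eV, is larger than the gap from the HOMO of partner A to the LUMO of partner B at B3LYP-D3(BJ)/def2-SVP, 4.1 eV. At the saddle point partner A has given up 0.18 e of charge at the transition state.

The energies remain. For them, the level is ωB97M-V/def2-TZVP//B3LYP-D3(BJ)/def2-SVP in the gas phase and the energies are given in electronic energy, unless something else is named; a barrier is counted from the separated molecules. At the level of the geometry the barrier can be taken apart: the 26.6 kcal/mol of electronic energy to distort partner A, the 17.0 kcal/mol of electronic energy to distort partner B and the electronic interaction energy of -24.0 kcal/mol between them add up to the barrier of 19.6 kcal/mol in electronic energy above the separated molecules at B3LYP-D3(BJ)/def2-SVP in the gas phase. The product side is described by a reaction energy in electronic energy between the separate, relaxed molecules of the two sides at ωB97M-V/def2-TZVP//B3LYP-D3(BJ)/def2-SVP in the gas phase that comes to -14.8 kcal/mol. The climb itself comes out as a 22.9 kcal/mol barrier in electronic energy above the separated molecules at ωB97M-V/def2-TZVP//B3LYP-D3(BJ)/def2-SVP in the gas phase. The blind forecast of 18.0 kcal/mol for the barrier in electronic energy above the separated molecules at ωB97M-V/def2-TZVP//B3LYP-D3(BJ)/def2-SVP in the gas phase lies 4.9 kcal/mol under the calculated value.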